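`C[N-:2][N+:3]#[C:9]C(F)(F)F.CC(C)([N+](=O)[O-])[CH:4]=[O:7]`

A methyl group sits on N2 and a trifluoromethyl group on C9, while C4 carries one hydrogen and a carbon that bears two methyl groups and a nitro group: `C[N-:2][N+:3]#[C:9]C(F)(F)F.CC(C)([N+](=O)[O-])[CH:4]=[O:7]>>CC(C)([N+](=O)[O-])[C@H:4]1[N:2](C)[N:3]=[C:9](C(F)(F)F)[O:7]1`.

The step drawn here, read from left to right, is a 1,3-dipolar cycloaddition of a nitrile imine to a carbonyl group.

What are the two molecules on the left? The nitrile imine is an open chain that runs from its methyl group through N2 and N3 to C9. N2 has a formal negative charge, N3 has a formal positive charge, and N3 is triply bonded to C9. The other molecule is an aldehyde, with C4 doubly bonded to O7.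

What stands on the right? There is one molecule, with a ring of five atoms, closed in the order C4, N2, N3, C9, O7. The formal charges on N2 and N3 are gone from this ring.

Which bonds are new? Two bonds form: C9-O7 and N2-C4. Each end of the chain is thus joined to one atom of the carbonyl group.

Which bonds are lost? As drawn, no link between two atoms is gone. C9-N3, a triple bond on the left, is a double bond on the right, and O7-C4 drops to a single bond.

What does each reacting atom carry on the right? C4 has four neighbours: O7, N2, its hydrogen and the carbon with the nitro group. It is drawn as a stereocentre. C9 has three neighbours, N3, O7 and the trifluoromethyl carbon, N2 has three, and O7 has two.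

All energies are electronic energies in the gas phase; both levels are run on one set of geometries, from B3LYP-D3(BJ)/def2-SVP; each reaction energy is taken between the separate, relaxed molecules of the two sides. This step's reaction energy reads -48.8 kcal/mol at B3LYP/def2-SVP and -56.8 kcal/mol at B3LYP-D3(BJ)/def2-SVP: the reaction energy shifts by -8.0 kcal/mol. Among the 67 steps counted for this class, shifts run from -8.0 kcal/mol to -4.3 kcal/mol in eight cases of ten, with a median of -6.0 kcal/mol; this step, one of those counted, lies at the lower end of that span. For a further step in this class, the reaction energy at B3LYP-D3(BJ)/def2-SVP is estimated as the one at B3LYP/def2-SVP less 6.0 kcal/mol, give or take 2.0 kcal/mol, as far as that span reaches from the median; such a margin covers the move from one level to the other and says nothing of the error left at the second. Worked on this step, -48.8 kcal/mol less 6.0 kcal/mol makes -54.8 kcal/mol; the calculation at B3LYP-D3(BJ)/def2-SVP has -56.8 kcal/mol; the two values lie 2.0 kcal/mol apart, inside the margin.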